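`CC(C)[C:9]1=[CH:4][CH2:8][C:2](=O)[O:5][C@H:7]1C>>CC(C)/[C:9]([CH:4]=[CH2:8])=[CH:7]\C.O=[C:2]=[O:5]`

`CC(=O)O[C:9]1=[CH:4][CH2:8][C:2](=O)[O:5][C@@H:7]1C>>CC(=O)O/[C:9]([CH:4]=[CH2:8])=[CH:7]\C.O=[C:2]=[O:5]`

As drawn, from left to right, either reaction is a retro-hetero-Diels-Alder loss of carbon dioxide from a 3,6-dihydro-2-pyranone to a diene.

One change only: the group on C9 is an isopropyl group in the isopropyl member and an acetoxy group, bonded through its oxygen, in the acetoxy member. Each reactant is a six-membered cyclic ester with one ring double bond. Walking round the ring: C2 is the carbonyl carbon, O5 the ring oxygen, C7 carries a methyl group, C9 carries the varied group and is double-bonded to C4, and C8 is the methylene linking C4 back to C2. In both members two bonds break, C8-C2 and C7-O5, and no new bond forms between atoms that were apart. Around the ring, C8-C4, C9-C7 and O5-C2 each rises to a double bond, and C4-C9 drops to a single bond. Position of the group: C9 is an end of neither broken bond, but it is bonded directly to C7, and both of its ring bonds change order. Products: an open-chain diene with the varied group on C9, plus carbon dioxide built from C2, O5 and the carbonyl oxygen.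

Electronic energy and the gas phase hold for every barrier here; the zero of both barriers is the reactant at its lowest located minimum; the geometries come from B3LYP-D3(BJ)/def2-SVP for both levels; gaps of 1.0 kcal/mol or less are left uncalled.

At M06-2X/def2-TZVP the barrier is 44.2 kcal/mol for the isopropyl member and 42.6 kcal/mol for the acetoxy member; the gap is 1.6 kcal/mol, and the lower barrier is the acetoxy member's.

At ωB97M-V/def2-TZVP one finds a barrier of 43.0 kcal/mol for the isopropyl member and of 41.2 kcal/mol for the acetoxy member; the gap is 1.8 kcal/mol, and the lower barrier is the acetoxy member's.

From M06-2X/def2-TZVP to ωB97M-V/def2-TZVP the isopropyl member's barrier moves by -1.2 kcal/mol and the acetoxy member's by -1.4 kcal/mol; with its sign, as the acetoxy member's barrier less the isopropyl member's, the gap reads -1.6 kcal/mol and then -1.8 kcal/mol: a move of 0.2 kcal/mol.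

With 387 pairs of 306 reactions of this class counted, the median size of a barrier's move is 1.5 kcal/mol, that of a gap's move 0.2 kcal/mol; 0.4 kcal/mol or less holds for eight of ten gaps; where the gap is called at M06-2X/def2-TZVP, in 255 pairs, the order holds at ωB97M-V/def2-TZVP in 243, turns in none and is too close to call in 12; this pair is among those counted.

As for a further pair of this class, the gap at ωB97M-V/def2-TZVP is usually found within 0.4 kcal/mol of the gap at M06-2X/def2-TZVP; a barrier by itself moves by 1.5 kcal/mol in the median, at least twice as far as a gap (0.2 kcal/mol); the 0.4 kcal/mol comes from the spread of the gaps' moves and holds nothing of the error of either level.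

The gap of this pair moves by 0.2 kcal/mol, which lies within the 0.4 kcal/mol of eight in ten; the order of the two holds, with the acetoxy member the lower at M06-2X/def2-TZVP as at ωB97M-V/def2-TZVP.

How often such an estimate holds was counted on some computed cases of the class; for further cases it may hold less often.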